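`CC(=O)c1ccc([C:4]2=[CH:8][CH2:7][C:3](=O)[O:2][CH2:9]2)cc1`

Start with the bonds to be made and broken, C7-C3, C9-O2, C7-C8, C4-C9, O2-C3 and C8-C4, and read them off the reaction as drawn: `CC(=O)c1ccc([C:4]2=[CH:8][CH2:7][C:3](=O)[O:2][CH2:9]2)cc1>>CC(=O)c1ccc([C:4]([CH:8]=[CH2:7])=[CH2:9])cc1.O=[C:3]=[O:2]`. As drawn, from left to right, this step is a retro-hetero-Diels-Alder loss of carbon dioxide from a 3,6-dihydro-2-pyranone to a diene.

What is the reactant? It is a ring ester with six ring atoms: C4, C8, C7, C3, O2 and C9, in that order round the ring. What sits at each of them? C4 carries no hydrogen: it bears a benzene ring with an acetyl group at the para position, and it is joined to C8 by a double bond and to C9 by a single bond. C8 bears one hydrogen. C7 is a methylene group between C8 and the carbonyl carbon C3. C3 holds a doubly bonded oxygen and the ring oxygen O2, and O2 leads on to C9, another methylene group, which is bonded to C4.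

Which bonds go? C7-C3 breaks, and C9-O2 breaks. What is made in their place? No new link appears between separate atoms; three bonds gain order instead. C7-C8 rises to a double bond, C4-C9 rises to a double bond, and O2-C3 rises to a double bond, while C8-C4 drops to a single bond.

What do you have at the end? You have two molecules. The diene is an open chain in which C7 and C9 are now methylene ends, and C4 holds the benzene ring between C8 and C9. In carbon dioxide, C3 holds O2 and the unlabelled oxygen by double bonds. The acetyl group and the benzene ring take part in none of these changes.

Counted from the reactant at its lowest located minimum: electronic energies, gas phase, geometries from B3LYP-D3(BJ)/def2-SVP throughout. -1.6 kcal/mol: by so much this step's barrier moves from M06-2X/def2-TZVP, 47.6 kcal/mol, to ωB97M-V/def2-TZVP, 46.0 kcal/mol. That move has a median of -1.4 kcal/mol in its class (476 steps computed alike) and runs from -1.8 kcal/mol to -0.9 kcal/mol in eight of ten: this step lies inside that span. In eight of ten or more of these steps the class's median, added to the barrier at M06-2X/def2-TZVP, gave the barrier at ωB97M-V/def2-TZVP to within 0.5 kcal/mol: on a next step of the class computed alike allow for that much. On this step itself 47.6 kcal/mol with the median added gives 46.2 kcal/mol, 0.2 kcal/mol from the 46.0 kcal/mol at ωB97M-V/def2-TZVP: within that allowance.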